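`C[Si](C)(C)C/[N:2]=[CH:5]/[CH:1]=[CH:9]\[O:6][C:8](C)=O`

The nitrogen N2 carries a trimethylsilylmethyl group and is double-bonded to C5. C5 is joined to C1, C1 is double-bonded to C9, and C9 bears the oxygen O6. On O6 sits an acetyl group with its carbonyl carbon C8, so the chain has N2 at one end and C8 at the other. The step as drawn is `C[Si](C)(C)C/[N:2]=[CH:5]/[CH:1]=[CH:9]\[O:6][C:8](C)=O>>C[Si](C)(C)C[N:2]([C:8](C)=O)/[CH:5]=[CH:1]\[CH:9]=[O:6]`. As drawn, from left to right, this step is a 1,5-shift of an acyl group from oxygen to nitrogen.

The drawing fixes the bond changes. N2-C8 forms and O6-C8 breaks. Along the chain, C5-C1 rises to a double bond and C9-O6 rises to a double bond, while N2-C5 drops to a single bond and C1-C9 drops to a single bond. The drawn product has the acetyl group on N2 and an aldehyde group at C9.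

The forecaster reasoned that a neutral imine nitrogen should pay real energy to attack a carbonyl carbon with no acid or base to help. The forecaster expected the barrier to reflect that cost. The forecaster reasoned that addition would come first at the carbonyl. N2-C8 should form with C8 becoming tetrahedral. O6-C8 should lengthen and break only afterwards. The forecaster concluded that the two bond events would be staggered and that the path should run in two stages through one saddle point. The transition state should be central and should depend mainly on the forming N2-C8 bond.

The level is B3LYP-D3(BJ)/def2-SVP in the gas phase and the energies are given in electronic energy, unless something else is named; a barrier is counted from the minimum at the reactant end of the path. The bond orders are of Wiberg's kind, in the IAO basis and the charges are IAO charges.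

Where on the path does the transition state lie? The transition state comes at 45% of the stretch of the path in which the bonds change. The atom to look at there is C8, with its bonds to N2 and O6: 45% into the stretch of the path in which the bonds change, the electronic energy at B3LYP-D3(BJ)/def2-SVP in the gas phase stands at 7.9 kcal/mol above the minimum at the reactant end of the path; N2-C8 is 1.86 Å long (bond order 0.46), O6-C8 is 1.53 Å long (0.72). The place of the saddle point on the scale of bond order comes next. The blind forecast that the transition state would be central does not hold: the two forming and breaking bonds have made 38% of their change in bond order at the transition state, on average: by that measure (under 40% early, over 60% late) it is early; where it lies on the way, in per cent of the stretch, is another measure.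

How high is the saddle point? The calculation finds a barrier in electronic energy above the minimum at the reactant end of the path at ωB97M-V/def2-TZVP//B3LYP-D3(BJ)/def2-SVP in the gas phase that comes to 10.1 kcal/mol. Beside it stands a barrier in electronic energy above the minimum at the reactant end of the path at B3LYP-D3(BJ)/def2-SVP in the gas phase that comes to 7.9 kcal/mol. The blind forecast of 27.0 kcal/mol for the barrier in electronic energy above the minimum at the reactant end of the path at B3LYP-D3(BJ)/def2-SVP in the gas phase came out 19.1 kcal/mol too high.

Do N2-C8 and O6-C8 change one after the other? The blind forecast that N2-C8 would change before O6-C8 along the path has the numbers leaning in its favour: the bond orders put N2-C8 ahead, though not by enough on every measure for a firm call. Now the shape of the path. The forecast that the path would run in two stages does not hold: along the path the bonds change in one stage.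

On the other side of the saddle point, the atom to look at is again C8: 75% into the stretch of the path in which the bonds change, the electronic energy at B3LYP-D3(BJ)/def2-SVP in the gas phase stands at 1.9 kcal/mol above the minimum at the reactant end of the path; N2-C8 is 1.52 Å long (bond order 0.84), O6-C8 is 1.94 Å long (0.27). At 75% of that stretch the path is not yet at its end: the energy there lies 3.9 kcal/mol above the minimum at the product end of the path. The step has a -2.0 kcal/mol reaction energy in electronic energy between the minima at the two ends of the path at B3LYP-D3(BJ)/def2-SVP in the gas phase.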